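The phenoxy member `[CH2:1]=[CH:9]/[CH:4]=[CH:5]\[C:2](=[CH2:6])Oc1ccccc1` and the acetyl(methyl)amino member `[CH2:1]=[CH:9]/[CH:4]=[CH:5]\[C:2](=[CH2:6])N(C)C(C)=O` share one carbon chain, running C1, C9, C4, C5, C2, C6, with double bonds drawn at C1-C9, C4-C5 and C2-C6. The two methylene ends of this chain are C1 and C6, and the new bond C1-C6 forms between them. C2-C6, C1-C9 and C4-C5 drop to single bonds, and C5-C2 and C9-C4 rise to double bonds. The one group that varies stands on C2, bound through oxygen in one member and through nitrogen in the other. C2 is thus directly attached to C6, an atom that gains a bond.

From the structures one would expect a lone pair on the atom bound to C2 to push density into C2-C6 and toward the closing bond. The forecaster reasoned that the nitrogen should be the better donor in itself, but that the acetyl carbonyl would take a large part of its lone pair. The forecaster argued that the phenoxy oxygen would start as the weaker donor and would also leak density into its ring. The forecaster concluded that the nitrogen should stay the stronger net donor to the alkene, and that the acetyl(methyl)amino member should have the lower barrier. It guessed a figure for the gap.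

Barriers are counted from the reactant at its lowest located minimum; unless something else is named they are given in electronic energy, in the gas phase, at ωB97M-V/def2-TZVP//B3LYP-D3(BJ)/def2-SVP. On the direction of the effect, the blind forecast that the acetyl(methyl)amino member would have the lower barrier holds: the barrier in electronic energy above the reactant at its lowest located minimum at ωB97M-V/def2-TZVP//B3LYP-D3(BJ)/def2-SVP in the gas phase for the phenoxy member, 29.3 kcal/mol, is higher than that for the acetyl(methyl)amino member, 27.5 kcal/mol. The blind forecast of 1.5 kcal/mol for the gap by which the acetyl(methyl)amino member would lie below the other, both barriers taken in electronic energy above the reactant at its lowest located minimum at ωB97M-V/def2-TZVP//B3LYP-D3(BJ)/def2-SVP in the gas phase, came out 0.3 kcal/mol too small, which counts as a hit. In the calculation, with the phenoxy group exchanged for the acetyl(methyl)amino group on C2, the barrier in electronic energy above the reactant at its lowest located minimum at ωB97M-V/def2-TZVP//B3LYP-D3(BJ)/def2-SVP in the gas phase of the acetyl(methyl)amino member lies 1.8 kcal/mol below that of the phenoxy member.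

The transition states come next. C6 is the atom of the new bond that stands next to C2, and C1 is its partner at the other end of the chain. The question at the saddle point is what charge these two atoms carry. Charges are IAO charges and bond orders are Wiberg bond orders in the IAO basis, at B3LYP-D3(BJ)/def2-SVP. The two members are about the same in the charge on C1 and the charge on C6, all at the transition state. On its place along the path, the transition state is central in both members.

Where the step ends is the remaining matter. Both drawn products carry the varied group on C2, now joined to C5 by a double bond. The calculation closes the step with a reaction energy for the phenoxy member of -21.7 kcal/mol in electronic energy between the separate, relaxed molecules of the two sides at ωB97M-V/def2-TZVP//B3LYP-D3(BJ)/def2-SVP in the gas phase. Beside it stands a reaction energy for the acetyl(methyl)amino member of -20.7 kcal/mol in electronic energy between the separate, relaxed molecules of the two sides at ωB97M-V/def2-TZVP//B3LYP-D3(BJ)/def2-SVP in the gas phase. A second pair of barriers ends the comparison: the barrier in electronic energy above the reactant at its lowest located minimum at B3LYP-D3(BJ)/def2-SVP in the gas phase for the phenoxy member, 26.9 kcal/mol, is higher than that for the acetyl(methyl)amino member, 25.3 kcal/mol.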